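What do the drawn structures alone tell about this step? The reactant `O=[c:5]1[o:7][cH:6][c:9]([NH2:1])[nH:2]1` is a ring of five atoms. C5 carries an exocyclic oxygen and sits between the ring oxygen O7 and the ring nitrogen N2, which bears a hydrogen. C9 carries the amino group N1 and is joined to both N2 and C6. C6 bears a hydrogen and is bonded to O7.

The products are `[CH:6](=[C:9]=[NH:2])[NH2:1]` and `O=[C:5]=[O:7]`. Reading from one side to the other, C5-N2 breaks and C6-O7 breaks, and this frees C5 with its two oxygens. The amino group also changes its place: N1-C9 breaks and N1-C6 forms. Three bonds break and one forms in the same step. At the saddle point the reacting atoms form a ring of six atoms.

Where do the structures of the saddle point and of the minima on both sides come from? They were optimised at B3LYP-D3(BJ)/def2-SVP in the gas phase; the other levels are single points on those structures. Before any energy is named, the convention has to be fixed: barriers are counted from the minimum at the reactant end of the path; unless something else is named they are given in electronic energy, in the gas phase, at B3LYP-D3(BJ)/def2-SVP.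

How high is the barrier for so much bond change, and how far does the number depend on the level that is named with it? What does leaving out the dispersion term do here? The comparison says that in electronic energy in the gas phase, the change from B3LYP-D3(BJ)/def2-SVP to B3LYP/def2-SVP//B3LYP-D3(BJ)/def2-SVP moves the barrier, counted from the minimum at the reactant end of the path, by 0.0 kcal/mol, which counts as about the same. What does the change of both functional and basis set do? For that change, in electronic energy in the gas phase, the change from B3LYP-D3(BJ)/def2-SVP to M06-2X/def2-TZVP//B3LYP-D3(BJ)/def2-SVP moves the barrier, counted from the minimum at the reactant end of the path, by 0.3 kcal/mol, which counts as about the same.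

Now the barriers themselves, in the same order of levels: keeping the structures of the saddle point and of the minima on both sides as B3LYP-D3(BJ)/def2-SVP gave them, the barrier in electronic energy above the minimum at the reactant end of the path in the gas phase is 78.6 kcal/mol at B3LYP-D3(BJ)/def2-SVP, 78.6 kcal/mol at B3LYP/def2-SVP and 78.9 kcal/mol at M06-2X/def2-TZVP.

What remains is the question of where the path ends relative to its start. At the geometry's own level the products' end gives a 21.6 kcal/mol reaction energy in electronic energy between the minima at the two ends of the path at B3LYP-D3(BJ)/def2-SVP in the gas phase. The single points on the same minima yield a 19.7 kcal/mol reaction energy in electronic energy between the minima at the two ends of the path at B3LYP/def2-SVP//B3LYP-D3(BJ)/def2-SVP in the gas phase. The third level in the series puts out a 20.2 kcal/mol reaction energy in electronic energy between the minima at the two ends of the path at M06-2X/def2-TZVP//B3LYP-D3(BJ)/def2-SVP in the gas phase.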